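`CC(C)=[C:9](O)/[C:6](=[CH:2]\N)[NH2:1]`

Amino groups sit on C2 and C6 and a hydroxyl group on C9 in the step `CC(C)=[C:9](O)/[C:6](=[CH:2]\N)[NH2:1]>>CC(C)=[C:9](O)[CH:2](N)[C-:6]=[NH2+:1]`. A carbon-carbon bond forms, a carbon-carbon bond breaks, a carbon-nitrogen single bond becomes a double bond and a carbon-carbon double bond becomes a single bond: this step and the other members of its class, steps that start from one molecule, taken from a public data set and computed anew, share this pattern of bonds. For the class it counts which bonds change and which of them share an atom, nothing else in the molecule; no member has more than 10 non-hydrogen atoms. The reactant `CC(C)=[C:9](O)/[C:6]([NH2:1])=[CH:2]\N` is a conjugated diene, a chain of four carbons in which an unlabelled carbon bearing two methyl groups is double-bonded to C9, C9 is singly bonded to C6, and C6 is double-bonded to C2. The nitrogen on C6 is N1; the amino group on C2 carries no label, and C2 also bears one hydrogen. Neither C9 nor C6 bears a hydrogen. C9 is thus an enol carbon, and each end of the C6-C2 double bond bears an amino group. The bond C9-C6 breaks and C9-C2 forms; C6-C2 drops to a single bond, and C6-N1 rises to a double bond. At the saddle point the three atoms C2, C6 and C9 form a ring, and N1 lies outside it. In the product `CC(C)=[C:9](O)[CH:2](N)[C-:6]=[NH2+:1]`, C2 is a saturated carbon with four different substituents: hydrogen, the amino group, C6 and C9. C6 now bears only C2 and N1 and is drawn with a formal negative charge; N1, with its two hydrogens, is drawn with a formal positive charge, and the molecule as a whole is neutral. In this class one molecule passes through the saddle point; its barriers here are measured from the minimum at the reactant end of the path, at B3LYP-D3(BJ)/def2-SVP, on that level's own geometries and harmonic frequencies, the gas ideal at 1 atm, 298.15 K. To the electronic barrier are added the changes in zero-point energy and thermal enthalpy and the entropy term, which is minus the temperature times the change in entropy. The electronic barrier of this step, 56.7 kcal/mol, becomes 55.1 kcal/mol in free energy: the correction amounts to -1.6 kcal/mol. Over 110 counted steps of the class: a median correction of -1.6 kcal/mol, -2.5 kcal/mol to -0.8 kcal/mol for four in five; this step's correction lies inside that range. An estimate for a further step of the class: its electronic barrier with 1.6 kcal/mol taken off, give or take 0.9 kcal/mol; at least four counted steps in five bear that out. Applied here the rule yields 55.1 kcal/mol, the calculation 55.1 kcal/mol; that leaves 0.0 kcal/mol, which is inside the margin.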